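`[H]/N=[C:5](/N)[N+:3](=[C:8](C)C)[CH2-:9]`

Bonds to keep straight for this step: C9-C5 forms and C5-N3 breaks. Nothing else is made or cut as drawn.

The reactant is `[H]/N=[C:5](/N)[N+:3](=[C:8](C)C)[CH2-:9]`. N3 carries a formal positive charge and three carbon neighbours: C5 of the amidine-type group, C8 of the group with two methyls, and the methylene C9, which carries the formal negative charge. The plus and the minus sit on neighbouring atoms. The product is `[H]/N=[C:5](/N)[CH2:9][N:3]=[C:8](C)C`. There C9 is an ordinary methylene standing between C5 and N3, and neither atom has a formal charge any more. Read as a whole, `[H]/N=[C:5](/N)[N+:3](=[C:8](C)C)[CH2-:9]>>[H]/N=[C:5](/N)[CH2:9][N:3]=[C:8](C)C` moves the carbon C5, with its amino and imino nitrogens attached, from N3 over to C9. The N3-C9 link stays in place throughout, and the two methyl groups on C8 are spectators in the drawing.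

The saddle point and the minima on both sides of it were optimised at B3LYP-D3(BJ)/def2-SVP in the gas phase. The remaining levels are single points on those same structures. Note to self on conventions: unless something else is named, an energy here is an electronic energy at B3LYP-D3(BJ)/def2-SVP in the gas phase, and a barrier is counted from the minimum at the reactant end of the path.

Questions I want answered before quoting any number for this step. How high is the barrier for moving C5 across? What does the dispersion term contribute to it? What does going to each of the two triple-zeta levels do to it? And what does the reaction energy come out as at each level?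

Shifts come ahead of the absolute values. On the dispersion term, at B3LYP-D3(BJ)/def2-SVP, in electronic energy, the D3(BJ) dispersion term moves the barrier, counted from the minimum at the reactant end of the path, by 0.8 kcal/mol, which counts as about the same. Next the Minnesota level: in electronic energy in the gas phase, the change from B3LYP-D3(BJ)/def2-SVP to M06-2X/def2-TZVP//B3LYP-D3(BJ)/def2-SVP lowers the barrier, counted from the minimum at the reactant end of the path, by 1.4 kcal/mol. Then the range-separated one: in electronic energy in the gas phase, the change from B3LYP-D3(BJ)/def2-SVP to ωB97M-V/def2-TZVP//B3LYP-D3(BJ)/def2-SVP lowers the barrier, counted from the minimum at the reactant end of the path, by 1.2 kcal/mol.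

Now the barriers themselves, in the same order of levels. For the migration of C5, keeping the structures of the saddle point and of the minima on both sides as B3LYP-D3(BJ)/def2-SVP gave them, the barrier in electronic energy above the minimum at the reactant end of the path in the gas phase is 32.2 kcal/mol at B3LYP-D3(BJ)/def2-SVP, 31.4 kcal/mol at B3LYP/def2-SVP, 30.8 kcal/mol at M06-2X/def2-TZVP and 31.0 kcal/mol at ωB97M-V/def2-TZVP.

Reaction energies get a paragraph of their own, same order again. At the geometry's own level the step has a -37.1 kcal/mol reaction energy in electronic energy between the minima at the two ends of the path at B3LYP-D3(BJ)/def2-SVP in the gas phase. Leaving the dispersion term out, the calculation finds a -39.0 kcal/mol reaction energy in electronic energy between the minima at the two ends of the path at B3LYP/def2-SVP//B3LYP-D3(BJ)/def2-SVP in the gas phase. The third entry is a -41.6 kcal/mol reaction energy in electronic energy between the minima at the two ends of the path at M06-2X/def2-TZVP//B3LYP-D3(BJ)/def2-SVP in the gas phase. The fourth entry is a -44.2 kcal/mol reaction energy in electronic energy between the minima at the two ends of the path at ωB97M-V/def2-TZVP//B3LYP-D3(BJ)/def2-SVP in the gas phase.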